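Let us start at the board with what the drawing gives us: `[N-:7]=[N+:3]=[O:6].C/[CH:5]=[CH:8]\C1OCCO1>>C[C@H:5]1[O:6][N:3]=[N:7][C@H:8]1C1OCCO1`. Take the alkene first. C5 carries a methyl group and a hydrogen. C8 carries a hydrogen and a ring. That ring, as drawn, has five atoms, two of them oxygen, and the carbon between the two oxygens is the one bonded to the alkene. So each of those oxygens has one carbon between it and C8. The neighbours of C5, besides C8, are a carbon and a hydrogen.

Now the other partner, a chain of three atoms. N7 stands at one end with a formal negative charge, N3 stands in the middle with a formal positive charge, and O6 stands at the other end with no formal charge. Neither N7 nor O6 bears a substituent.

As drawn, from left to right, this step is a 1,3-dipolar cycloaddition of nitrous oxide to an alkene.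

Reading across the arrow, two bonds form, O6-C5 and N7-C8. C5-C8 drops to a single bond, and O6-N3 drops to a single bond. In the drawn product O6, N3, N7, C8 and C5 are linked in a ring, with the methyl group on C5, next to O6, and the ring with the two oxygens on C8, next to N7. We have three things to settle on the path: the place of the transition state, its height, and the state of the bonds there.

To walk the path we need our conventions. The level is B3LYP-D3(BJ)/def2-SVP in the gas phase, the energies are given in electronic energy and a barrier is counted from the complex of the two partners, unless something else is named. Bond orders are Wiberg bond orders in the IAO basis and charges are IAO charges. The path runs in one stage.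

We keep our eyes on the pair O6 and C5 and on the pair N7 and C8. 23% of the way along the stretch of the path in which the bonds change, the electronic energy at B3LYP-D3(BJ)/def2-SVP in the gas phase lies 22.5 kcal/mol above the complex of the two partners; O6-C5 measures 2.30 Å (bond order 0.14), N7-C8 measures 2.25 Å (0.18).

Where does the transition state lie? The transition state lies at 44% of the stretch of the path in which the bonds change. How high does it stand? The calculation gives a 26.6 kcal/mol barrier in electronic energy above the complex of the two partners at B3LYP-D3(BJ)/def2-SVP in the gas phase. Beside it stands a 31.3 kcal/mol barrier in electronic energy above the complex of the two partners at ωB97M-V/def2-TZVP//B3LYP-D3(BJ)/def2-SVP in the gas phase. How far have the bond changes come at the transition state? Judged by how far the bond changes have come at the transition state, 39% on average (under 40% early, over 60% late), the transition state is early; the per cent of the stretch says where it lies on the way, which is another measure.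

Now we return to O6-C5 and N7-C8, on the descent. 96% of the way along the stretch of the path in which the bonds change, the electronic energy at B3LYP-D3(BJ)/def2-SVP in the gas phase lies 0.4 kcal/mol below the complex of the two partners; O6-C5 measures 1.60 Å (bond order 0.82), N7-C8 measures 1.54 Å (0.93). The point at 96% of that stretch is not the path's end: its energy stands 5.3 kcal/mol above the minimum at the product end of the path. The step has a reaction energy of -5.7 kcal/mol in electronic energy between the minima at the two ends of the path at B3LYP-D3(BJ)/def2-SVP in the gas phase.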